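`COC[C@H]1CCN(c2ncc3c(NC(=O)Nc4c[n:4]ccc4C(=O)NC(C)C)nn(C)c3n2)C1.CNC(=O)[CH2:5][Cl:1]`

On the pyridine ring of the substrate, N4 carries no substituent and is bonded to two ring CH carbons. One of these neighbours is joined to the ring carbon that bears the urea nitrogen, and the ring carbon opposite N4 bears the isopropyl amide. Neither the urea nor the amide stands on a carbon bonded directly to N4. The far side of the urea holds a fused bicyclic ring with a methyl group and a pyrrolidine ring bearing a methoxymethyl group; none of those atoms is labelled as reacting. In the chloroacetamide, C5 is a methylene group bonded to Cl1 and to the carbonyl carbon of the methylamide.

The reaction as drawn is `COC[C@H]1CCN(c2ncc3c(NC(=O)Nc4c[n:4]ccc4C(=O)NC(C)C)nn(C)c3n2)C1.CNC(=O)[CH2:5][Cl:1]>>CNC(=O)[CH2:5][n+:4]1ccc(C(=O)NC(C)C)c(NC(=O)Nc2nn(C)c3nc(N4CC[C@H](COC)C4)ncc23)c1.[Cl-:1]`. As drawn, from left to right, this step is a displacement of halide from an alkyl halide by the ring nitrogen of a pyridine-type heteroarene.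

Which bonds change? N4-C5 forms and C5-Cl1 breaks. Two neutral reactants give a cation and an anion: in the product, N4 carries a formal positive charge, and chloride carries the negative one.

How long are the two bonds on either side of the step? The reactant has a C5-Cl1 distance of 1.79 Å at the reactant end of the path, and the product has an N4-C5 distance of 1.48 Å at the product end of the path.

What are those lengths at the saddle point? That structure shows N4-C5 at 1.94 Å and C5-Cl1 at 2.35 Å at the transition state.

What bond orders go with these distances? In what comes next, bond orders are Wiberg bond orders from GFN2-xTB and charges are GFN2-xTB charges, on the potential's geometries. The transition state has a bond order of 0.40 for N4-C5 at the transition state and a bond order of 0.46 for C5-Cl1.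

In which direction does charge move between the two partners? The substrate has given up charge at the transition state, and the chloroacetamide has taken up charge at the transition state.

How high is the barrier for this step? A word on energies: the setting, unless another is named: electronic energy, OrbMol v2, the gas phase, with a barrier measured from the complex of the two partners. No DFT was run here: OrbMol v2 is a neural network potential fitted to ωB97M-V/def2-TZVPD data; only one starting conformer was followed. The calculation finds a barrier that comes to 32.4 kcal/mol.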